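`N#Cc1ccc(-[n:7]2[n:2][c:6](-c3ccccc3)[o:3][c:1]2=O)cc1`

Which of the bonds C6-O3, N7-C1, C6-N2 and C1-O3 have to be made or broken in `N#Cc1ccc(-[n:7]2[n:2][c:6](-c3ccccc3)[o:3][c:1]2=O)cc1>>N#Cc1ccc([N-:7][N+:2]#[C:6]c2ccccc2)cc1.O=[C:1]=[O:3]`, and what stands on each side of the step?

The step drawn here, read from left to right, is a loss of carbon dioxide from a 1,3,4-oxadiazol-2(3H)-one to a nitrile imine.

C6-O3 and N7-C1 are the two bonds that break, and no bond forms between atoms that were apart. The reactant is a neutral five-membered heterocycle with two benzene rings attached, one on a ring nitrogen and one on a ring carbon. The atoms of its ring are N7, N2, C6, O3 and C1. The two breaks cut this ring into a piece of two atoms and a piece of three atoms. The piece of two atoms, C1 and O3, takes the carbonyl oxygen of C1 with it and is carbon dioxide, one of the two product molecules. C1-O3 is drawn single in the ring and double in carbon dioxide, where C1 has a double bond to each oxygen. The piece of three atoms opens to the chain N7, N2, C6, the second product molecule. C6-N2 is drawn double in the ring and triple in this chain. The chain has formal charges that the reactant lacks: minus on N7 and plus on N2, with a net charge of zero. N7 bears a para-cyanophenyl group and C6 bears a phenyl group, while N2 carries no substituent on either side. Carbon dioxide has no formal charges.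

For both reaction energies the reactant side's energy is taken off the product side's: a difference between the separate, relaxed molecules of the two sides; throughout this class one molecule becomes two; energies, geometries and harmonic frequencies alike come from B3LYP-D3(BJ)/def2-SVP, gas phase; free energies are for ideal gases at 298.15 K, each species at 1 atm. A correction of -16.6 kcal/mol leads from this step's reaction energy of 42.1 kcal/mol in electronic energy to 25.5 kcal/mol in free energy. By itself the entropy term is -14.0 kcal/mol: each of the two products has translation and rotation of its own, where the one reactant had a single share; beside the entropy term stands -2.6 kcal/mol of zero-point energy and thermal enthalpy. Over all 8,144 computed steps in which one molecule becomes two, whatever their class, none larger than 24 non-hydrogen atoms, the middle one of the corrections is -15.1 kcal/mol; four in five stay between -17.1 kcal/mol and -13.3 kcal/mol; a step of an unknown class can go by this: take 15.1 kcal/mol off its electronic reaction energy, give or take 2.0 kcal/mol. That margin comes from the steps counted, most of which lose a small molecule, and does not hold for every class: many steps that split a molecule take off about 18 kcal/mol. For the 111 steps counted in this class alone the correction has a median of -16.4 kcal/mol and spans -16.9 kcal/mol to -15.7 kcal/mol in four cases of five; this step's own correction lies inside that range. With the class known, take 16.4 kcal/mol off a further step's electronic reaction energy to get the one in free energy, with a margin of 0.7 kcal/mol, that range's farthest reach from its median; it is the correction's spread that the margin measures: how accurate the reaction energy is at this level is another matter. On this step the coarser rule gives 27.0 kcal/mol against 25.5 kcal/mol computed: 1.5 kcal/mol apart, inside the coarser rule's margin of 2.0 kcal/mol. By the class's median, 42.1 kcal/mol less 16.4 kcal/mol, the estimate for this step is 25.7 kcal/mol: a gap of 0.2 kcal/mol to the computed 25.5 kcal/mol, inside the class's margin of 0.7 kcal/mol; on this step the class's rule is the closer of the two.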